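Here is the step on the board today: `c1c(C)nc(cc1-c1cc(Br)[c:5](OC)[cH:8][cH:6]1)-c1ccc(c(Br)c1)OC.[CH3:1]>>c1c(C2[CH:6][C@H:8]([CH3:1])[C:5](=C(C=2)Br)OC)cc(nc1-c1ccc(c(Br)c1)OC)C`.

The forecaster thought at once of what the ring would give up for a new bond at C8. It reasoned that the ring would lose its aromatic character and that the step would still release energy.

What happens here is an addition of a small carbon radical to a carbon of a six-membered aromatic ring.

Now read the drawing with me. C8 carries a hydrogen and lies between C6 and C5, and C5 bears the methoxy group.

What would you say about the geometry from that alone? The forecaster pictured an early transition state for so small and reactive a radical. It reasoned that the methoxy group would activate the site mildly. From those two thoughts it guessed a value for the C8-C1 distance at the saddle point.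

And the barrier? The forecaster expected this site to be slightly easier to attack than a carbon of plain benzene. It reasoned that the oxygen lone pair on C5 could give the unpaired electron some direct stabilisation. It then argued that joining two species into one at the standard state would cost translational and rotational entropy, and it added that zero-point changes would contribute a little more. The forecaster concluded that these terms together would give its free energy barrier.

Now put the forecast down and turn to the calculation. You need the ground rules before any energy appears: values are gas-phase free energy (low modes after Grimme, 298 K, 1 atm), measured from the separate molecules. The neural network potential OrbMol v2 supplied structures and energies.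

How close does C1 come to C8 at the transition state? The calculation finds C8-C1 measuring 2.17 Å at the saddle point. The guess of 2.29 Å for C8-C1 proved 0.12 Å too long. Set beside that, the finished bond has C8-C1 of length 1.55 Å at the path's product end.

What about the ring around C8? In the drawn product C8 carries C1 and a hydrogen, and C8-C6 and C5-C8 each drop to a single bond. You can lay the three pictures of the first of these side by side: a C8-C6 distance of 1.39 Å at the reactant end, a C8-C6 distance of 1.41 Å in the transition structure and a C8-C6 distance of 1.50 Å at the product end of the path. For its neighbour you have C5-C8 at 1.39 Å at the path's start, a C5-C8 distance of 1.42 Å at the saddle and a C5-C8 distance of 1.50 Å at the path's end.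

Now the energies. Comparing the two sides of the step, you find a reaction energy that comes to -1.7 kcal/mol between the isolated, relaxed molecules of both sides. How high is the climb between them? This step has a barrier of 20.1 kcal/mol. The blind guess of 17.0 kcal/mol for the barrier turned out 3.1 kcal/mol too low. The path began from a single starting conformer. The potential stands in for ωB97M-V with def2-TZVPD. A shift fitted to DFT on steps of this kind raised the energy of the separated reactants by four tenths of a kcal/mol.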